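Exam question: for the step `C[C@@H:4]([CH3:2])[Se@@:5](c1ccc(C(F)(F)F)cc1)=[O:1]>>C[CH:4]=[CH2:2].FC(F)(F)c1ccc([Se:5][OH:1])cc1`, follow the atoms from the reactant end of the path to the product end, and state where the transition state lies, how high it stands and how the changing bonds relate to one another.

The answer starts from the drawn reactant, `C[C@@H:4]([CH3:2])[Se@@:5](c1ccc(C(F)(F)F)cc1)=[O:1]`. Se5 carries three groups: the doubly bonded oxygen O1, an aromatic ring with a trifluoromethyl group para to selenium, and the carbon C4. C4 in turn bears one hydrogen, an unlabelled methyl group and the methyl carbon C2, and H2 is one of the three hydrogens on C2. Comparing the two sides of the drawing, H2 moves from C2 to O1, so H2-C2 breaks and H2-O1 forms. C4-Se5 breaks as well, so two bonds break and one forms. C2-C4 rises to a double bond in `[CH2:2]=[CH:4]C`. On the other side stands `[OH:1][Se:5]c1ccc(C(F)(F)F)cc1`, where selenium is joined to the ring and to O1 by single bonds, and O1 carries the former H2. The bonds of the ring and of the trifluoromethyl group are drawn alike on both sides, and the unlabelled methyl group on C4 stays in place as drawn.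

As drawn, from left to right, this step is a selenoxide syn elimination.

By bond order is meant the Wiberg bond order in the IAO basis, by charge the IAO charge. Unless something else is named, an energy here is an electronic energy at B3LYP-D3(BJ)/def2-SVP in the gas phase, and a barrier is counted from the minimum at the reactant end of the path.

The atoms to watch along the path are H2, O1, C2, C4 and Se5. 24% into the stretch of the path in which the bonds change, the electronic energy at B3LYP-D3(BJ)/def2-SVP in the gas phase stands at 8.9 kcal/mol above the minimum at the reactant end of the path; H2-O1 is 1.85 Å long (bond order 0.08), H2-C2 is 1.12 Å long (0.86), C4-Se5 is 2.31 Å long (0.67).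

Where does the transition state lie? The transition state lies at 56% of the stretch of the path in which the bonds change, and judged by how far the bond changes have come, the transition state is central.

How high does it stand? The calculation gives a 17.1 kcal/mol barrier in electronic energy above the minimum at the reactant end of the path at B3LYP-D3(BJ)/def2-SVP in the gas phase. Beside it stands a 25.4 kcal/mol barrier in electronic energy above the minimum at the reactant end of the path at ωB97M-V/def2-TZVP//B3LYP-D3(BJ)/def2-SVP in the gas phase.

Do H2-C2 and H2-O1 change one after the other, or together? Along the path H2-C2 and H2-O1 change together, and H2-C2 and H2-O1 are about equally far along at the transition state.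

At what point of the stretch has each of the three drawn bonds come midway? H2-O1 is half changed at 58% of the stretch of the path in which the bonds change, H2-C2 is half changed at 57% of that stretch and C4-Se5 is half changed at 55% of that stretch. Along the path the bonds change in one stage.

The bonds to read next are H2-O1, H2-C2 and C4-Se5. 75% into the stretch of the path in which the bonds change, the electronic energy at B3LYP-D3(BJ)/def2-SVP in the gas phase stands at 6.8 kcal/mol above the minimum at the reactant end of the path; H2-O1 is 1.00 Å long (bond order 0.74), H2-C2 is 1.72 Å long (0.12), C4-Se5 is 2.65 Å long (0.14).

The point at 75% of that stretch is not the path's end: its energy stands 11.9 kcal/mol above the minimum at the product end of the path. The step has a reaction energy of -5.1 kcal/mol in electronic energy between the minima at the two ends of the path at B3LYP-D3(BJ)/def2-SVP in the gas phase.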